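Bonds to make and break in `CCC[C:8]#[N+:9][S-:7].CS[CH:4]=[CH2:6]>>CCC[C:8]1=[N:9][S:7][C@H:4](SC)[CH2:6]1`: C8-C6 and S7-C4 form, and nothing breaks outright. C8-N9 is drawn triple on the left and double on the right, and C6-C4 drops to a single bond.

Left side, one partner: a three-atom chain of C8, N9 and S7, with a propyl group on C8, a formal plus on N9 and a formal minus on S7. The other partner is a vinyl sulfide: C4 carries one hydrogen and a methylsulfanyl group, and C6 is the bare methylene end of the double bond. The two ends of the chain each take one end of that double bond, C8 taking C6 and S7 taking C4, so a ring closes.

Count the ring in the drawn product: C8, N9, S7, C4, C6, five atoms. Neighbour tally as drawn: C8 goes from two neighbours to three, C6 from one heavy neighbour to two, C4 from two to three, S7 from one to two. N9 is the one reacting atom that keeps the same neighbours, C8 and S7. C4 ends up with two sulfurs on it, ring S7 and the sulfur of the methylsulfanyl group, plus C6 and its hydrogen, and it is drawn as a stereocentre. C6 is now the ring methylene between C8 and C4. The propyl group stays on C8. No hydrogen moves, every atom of both partners is in the product, and the formal plus and minus of the left side are absent on the right.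

So what does it cost to get over the saddle point on the way to that ring, and how far does the number differ from one setting to the next?

Each number in a solvent rests on single points at the gas-phase geometries, in electronic energy at B3LYP-D3(BJ)/def2-SVP, and is set against the gas phase; the barrier is counted from the complex of the two partners; up to 0.5 kcal/mol counts as about the same.

The calculation gives this step a barrier of 11.6 kcal/mol in the gas phase.

In the conductor-like model acetonitrile raises the barrier by 0.3 kcal/mol and toluene raises it by 0.2 kcal/mol: both count as about the same as in the gas phase.

In SMD acetonitrile raises the barrier by 0.3 kcal/mol and toluene raises it by 0.4 kcal/mol: both count as about the same as in the gas phase.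

Which of the two continuum models is used, the conductor-like one or SMD, moves the barrier by no more than 0.5 kcal/mol for either solvent.

Charges are IAO charges.

The labelled atoms as drawn are C8, N9 and S7, the three-atom chain of the propyl-bearing partner, and C4 and C6, the vinyl carbons of the sulfide; at them C8-C6 and S7-C4 form, C8-N9 goes from triple to double, and C6-C4 drops to a single bond.

The labelled atoms bear about as much charge, whatever its sign, at the transition state as at the reactant end of the path.

Take 100 steps computed alike whose labelled atoms bear about as much charge, signs aside, at the transition state: acetonitrile in the conductor-like model lowers the barrier in 47 of them, leaves it about the same in 35 and raises it in 18; this step is among the 35 with about the same barrier; in SMD acetonitrile leaves this step's barrier about the same.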